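`C/[N:1]=[N+:5](\C)[N-:6]C(=O)C(F)(F)F.CO/[CH:4]=[CH:2]/C>>CO[C@@H:4]1[N:1](C)[N:5](C)[N:6](C(=O)C(F)(F)F)[C@H:2]1C`

`CC(=O)[N-:6]/[N+:5](C)=[N:1]/C.CO/[CH:4]=[CH:2]/C>>CO[C@@H:4]1[N:1](C)[N:5](C)[N:6](C(C)=O)[C@H:2]1C`

One class holds both reactions shown: taken from left to right as drawn, either one is a 1,3-dipolar cycloaddition of an azimine to an alkene.

Both the trifluoroacetyl member and the acetyl member take the same alkene, with a methoxy group on C4 and a methyl group on C2, and both azimines have a chain of three nitrogen atoms, N1, N5 and N6, with a methyl group on N1 and another on N5. The left-hand side of each reaction holds these two separate molecules; the azimine has a double bond between N1 and N5, a formal positive charge on N5 and a formal negative charge on N6. The right-hand side holds one molecule, a five-membered ring running through N1, N5, N6, C2 and C4, with no formal charges. Two bonds are present there that the left-hand side lacks: N1-C4 forms and N6-C2 forms. N1-N5 drops to a single bond, and C4-C2 drops to a single bond. The one group that is changed is the acyl group on N6: a trifluoroacetyl group in the trifluoroacetyl member, an acetyl group in the acetyl member. On both sides of each reaction its carbonyl carbon is bonded directly to N6, so the group sits on an atom whose bonds change. The three fluorine atoms of the trifluoroacetyl member stand further off, on the carbon beyond the carbonyl carbon, where the acetyl member has three hydrogen atoms.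

At neither level is a structure relaxed again: reactants and products stand as optimised at B3LYP-D3(BJ)/def2-SVP; the four reaction energies are electronic energies, computed for the gas phase; either member's reaction energy is a difference between the separate, relaxed molecules of the two sides: right-hand side less left-hand side; two reaction energies within 1.0 kcal/mol of each other are too close to call; otherwise the more negative one is named as the lower.

The trifluoroacetyl member's reaction energy at B3LYP-D3(BJ)/def2-SVP amounts to -45.6 kcal/mol, the acetyl member's to -44.8 kcal/mol; neither is named as the lower, since 0.8 kcal/mol is too close to call.

At B3LYP-D3(BJ)/def2-TZVP, -34.1 kcal/mol is computed as the reaction energy of the trifluoroacetyl member, -35.2 kcal/mol as that of the acetyl member, so that the acetyl member lies 1.1 kcal/mol lower.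

The difference, the acetyl member's reaction energy less the trifluoroacetyl member's, is what a formal exchange would cost or give: the acetyl member's reaction forwards together with the trifluoroacetyl member's backwards.

Putting B3LYP-D3(BJ)/def2-TZVP in place of B3LYP-D3(BJ)/def2-SVP shifts the trifluoroacetyl member's reaction energy by +11.5 kcal/mol and the acetyl member's by +9.6 kcal/mol; that takes the difference from +0.8 kcal/mol to -1.1 kcal/mol: a change of 1.9 kcal/mol.

In this class, where 289 pairs of 214 reactions are counted, a reaction energy shifts by 10.1 kcal/mol in the median, a difference by 0.6 kcal/mol (sizes only); eight in ten differences change by 1.4 kcal/mol at most; a lower member is named at B3LYP-D3(BJ)/def2-SVP in 224 pairs; at B3LYP-D3(BJ)/def2-TZVP that member stays lower in 201, gives way in 1, and the call is too close in 22; the pairs counted for the class include this pair.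

On a further pair from this class, carry the difference at B3LYP-D3(BJ)/def2-SVP over unchanged; eight times out of ten the difference at B3LYP-D3(BJ)/def2-TZVP lies within 1.4 kcal/mol of that; in 201 of the 224 ranked pairs the lower member stays the same; for a single reaction energy the median shift is 10.1 kcal/mol: at least twice a difference's 0.6 kcal/mol; the accuracy of either level is not what these counts test.

This pair: a change of 1.9 kcal/mol in the difference, outside the 1.4 kcal/mol that covers eight pairs in ten; no ranking can be given at B3LYP-D3(BJ)/def2-SVP; at B3LYP-D3(BJ)/def2-TZVP the acetyl member is the lower.

How often such an estimate holds was counted on some computed cases of the class; for further cases it may hold less often.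

B3LYP-D3(BJ)/def2-TZVP puts the reaction energies too high: on the same geometries ωB97M-V/def2-TZVP gives -46.9 kcal/mol for the trifluoroacetyl member and -47.1 kcal/mol for the acetyl member.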